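I start with what is drawn: `C[Si:2](C)(C)[O:8]/[CH:5]=[CH:7]\[CH:6]=[N:1]\c1ccco1>>C[Si:2](C)(C)[N:1](c1ccco1)/[CH:6]=[CH:7]\[CH:5]=[O:8]`. A trimethylsilyl group sits on O8. O8 is bonded to C5, and C5 carries a double bond to C7. C7 is joined to C6, and C6 carries a double bond to N1. A furan ring sits on N1. On the right side, silicon sits on N1 and O8 is a carbonyl oxygen on C5.

As drawn, from left to right, this step is a 1,5-shift of a silyl group from oxygen to nitrogen.

So N1-Si2 forms and O8-Si2 breaks. C6-C7 and C5-O8 each rise to a double bond. N1-C6 and C7-C5 each drop to a single bond.

What would I expect from the structures alone? One would expect silicon to bridge the two ends of the chain. The forecaster pictured silicon bound to oxygen and nitrogen at once. The forecaster reasoned that silicon tolerates such hypercoordination well. It expected a smooth shift of conjugation along the chain. The forecaster inferred its barrier from that picture.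

Now the energy of the step. The forecaster argued that the silicon-oxygen bond should be stronger than the silicon-nitrogen bond. It reasoned that the aldehyde carbon-oxygen double bond should beat the imine carbon-nitrogen double bond. It thought the two effects would roughly cancel, with the silicon-oxygen preference slightly ahead. The forecaster expected the product to lie above the reactant.

I need a convention before any energy. Barriers are counted from the minimum at the reactant end of the path; unless something else is named they are given in electronic energy, in the gas phase, at ωB97M-V/def2-TZVP//B3LYP-D3(BJ)/def2-SVP.

For the climb itself, the calculation finds a barrier in electronic energy above the minimum at the reactant end of the path at ωB97M-V/def2-TZVP//B3LYP-D3(BJ)/def2-SVP in the gas phase that comes to 14.3 kcal/mol. The blind forecast of 22.0 kcal/mol for the barrier in electronic energy above the minimum at the reactant end of the path at ωB97M-V/def2-TZVP//B3LYP-D3(BJ)/def2-SVP in the gas phase came out 7.7 kcal/mol too high.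

I commit to that saddle point and change the kind of energy. With zero-point energy I reach a barrier in electronic energy with zero-point energy above the minimum at the reactant end of the path at ωB97M-V/def2-TZVP//B3LYP-D3(BJ)/def2-SVP in the gas phase that comes to 15.0 kcal/mol.

Enthalpy is next, and I get a barrier in enthalpy above the minimum at the reactant end of the path at ωB97M-V/def2-TZVP//B3LYP-D3(BJ)/def2-SVP in the gas phase that comes to 14.0 kcal/mol.

Now free energy. The harmonic treatment brings a barrier in free energy (harmonic, 1 atm) above the minimum at the reactant end of the path at ωB97M-V/def2-TZVP//B3LYP-D3(BJ)/def2-SVP in the gas phase that comes to 16.9 kcal/mol.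

With low modes after Grimme, I reach a barrier in free energy (low modes after Grimme, 1 atm) above the minimum at the reactant end of the path at ωB97M-V/def2-TZVP//B3LYP-D3(BJ)/def2-SVP in the gas phase that comes to 16.2 kcal/mol.

The standard state fixes the reference to which a free energy refers: for a dissolved species, a set molar concentration.

Taking that reference, I have a barrier in free energy (low modes after Grimme, 1 M) above the minimum at the reactant end of the path at ωB97M-V/def2-TZVP//B3LYP-D3(BJ)/def2-SVP in the gas phase that comes to 16.2 kcal/mol.

Now I keep the geometries and change the method. Keeping the structures of the saddle point and of the minima on both sides as B3LYP-D3(BJ)/def2-SVP gave them, the barrier in electronic energy above the minimum at the reactant end of the path in the gas phase is 15.1 kcal/mol at B3LYP-D3(BJ)/def2-SVP, 16.7 kcal/mol at B3LYP-D3(BJ)/def2-TZVP, 15.4 kcal/mol at M06-2X/6-311+G(d,p), 15.9 kcal/mol at ωB97X-D/6-311+G(d,p) and 14.3 kcal/mol at ωB97M-V/def2-TZVP.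

Solvent comes last. Going from the gas phase to the SMD (solvation model based on density) continuum model of acetonitrile at B3LYP-D3(BJ)/def2-SVP, in electronic energy, moves the barrier, counted from the minimum at the reactant end of the path, by 0.3 kcal/mol, which counts as about the same.

Where does the step lead? The calculation has a reaction energy in electronic energy between the minima at the two ends of the path at ωB97M-V/def2-TZVP//B3LYP-D3(BJ)/def2-SVP in the gas phase that comes to 4.4 kcal/mol. The blind forecast of 4.0 kcal/mol for the reaction energy in electronic energy between the minima at the two ends of the path at ωB97M-V/def2-TZVP//B3LYP-D3(BJ)/def2-SVP in the gas phase came out 0.4 kcal/mol too low, which counts as a hit.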